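In `C1CC1[C:9](C1CC1)=[S+:5][O-:2].C[C:1]#[C:7]Br>>C[C:1]1=[C:7](Br)[O:2][S:5][C:9]1(C1CC1)C1CC1` the bonds to be made are C9-C1 and O2-C7: C9-C1 forms between the carbon of the sulfine and one alkyne carbon, and O2-C7 forms between the sulfine oxygen and the other alkyne carbon. C9-S5 drops to a single bond, and C1-C7 drops to a double bond. The step drawn here, read from left to right, is a 1,3-dipolar cycloaddition of a sulfine (a thiocarbonyl oxide) to an alkyne.

Of the bonds that have to change, none breaks outright in the drawn structures. One reactant is `[O-:2][S+:5]=[C:9](C1CC1)C1CC1`. Its sulfur, S5, is drawn with a formal positive charge, doubly bonded to C9 and singly bonded to O2, and O2 is drawn with a formal negative charge. S5 carries no substituent beyond C9 and O2. C9 carries two cyclopropyl groups and no hydrogen. Each cyclopropyl group is a three-membered ring of carbon atoms, joined to C9 through a ring carbon that bears one hydrogen and has two ring methylene neighbours.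

The other reactant is `C[C:1]#[C:7]Br`, an alkyne with two different ends. C1 bears a methyl group and C7 bears a bromine atom, and neither alkyne carbon bears a hydrogen. The labels pair the ends of the two reactants: C9 goes to C1, the carbon with the methyl group, and O2 goes to C7, the carbon with the bromine atom.

The product is `C[C:1]1=[C:7](Br)[O:2][S:5][C:9]1(C1CC1)C1CC1`. Its ring runs from C1 to C7, on to O2, on to S5, on to C9 and back to C1. It is drawn with no formal charges. C9 now has four single bonds: to S5, to C1 and to the two cyclopropyl groups, both of which are drawn intact. C7 holds the bromine atom and O2, and C1 holds the methyl group and C9, with the ring double bond between C1 and C7. S5 stands between O2 and C9 in the ring.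

At the saddle point the reacting atoms form a ring of five atoms.

How far a bond has come means the share that it has made of its change in Wiberg bond order between the path's two ends; energies are electronic, at B3LYP-D3(BJ)/def2-SVP, in the gas phase, counted from the complex of the two partners. 23.7 kcal/mol up to the saddle point, -53.3 kcal/mol from end to end of the path. At the saddle point C9-C1 measures 2.35 Å (bond order 0.28) and O2-C7 measures 2.09 Å (bond order 0.30). On the mean the two forming bonds have come 28% of their way at the saddle point; the 405 steps of its class computed alike show a median of 30%, eight of ten between 28% and 31%: this step lies at the lower edge of that span, within a point of its end. These steps split at their median reaction energy, -57.5 kcal/mol: the more downhill half has its saddle points at a median of 29%, the other half at 30%: within a point of each other: in this class the two halves do not part; this step is of the less downhill half. Three classes, computed alike and ordered by their median reaction energies, each with that median and, behind it, the median of how far the bonds have come at its saddle points: this step's class, 405 steps: -57.5 kcal/mol, 30%; a propargyl Claisen-type [3,3]-sigmatropic rearrangement to an allene, 120 steps: -24.9 kcal/mol, 38%; a 1,3-dipolar cycloaddition of nitrous oxide to an alkene, 71 steps: +0.9 kcal/mol, 42%. In this step's class the bonds have come within 2 points of the class's median in eight of ten or more of the steps: so much to allow for on a next step of the class. Oxidised sulfur needs a larger basis than def2-SVP. With the geometries unchanged, a better level, ωB97M-V/def2-TZVP, gives this step a barrier of 31.4 kcal/mol and a reaction energy of -46.4 kcal/mol. At ωB97M-V/def2-TZVP the median reaction energy for this step's class would be about -50 kcal/mol in place of -57.5 kcal/mol. At ωB97M-V/def2-TZVP the median reaction energy for the 1,3-dipolar cycloaddition of nitrous oxide to an alkene would be about -5 kcal/mol in place of +0.9 kcal/mol, so over half of the steps counted for it are downhill, not uphill.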